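Read the drawing before anything else: `[OH:6][C@H](CCCCCC)/C=C1\C(CCC1)=O.C[C:8](=O)[n+:7]1ccc(N(C)C)cc1.CC(C([O-:9])=O)C>>C(CCCCC)[C@@H]([O:6][C:8](=O)C)/C=C1\C(CCC1)=O.O=C(C(C)C)[OH:9].c1cc(N(C)C)cc[n:7]1`. O6 is the oxygen of an alcohol and carries H6. Its carbon also bears a hexyl chain and one carbon of a double bond, and the other carbon of that double bond belongs to a cyclopentanone ring, next to the ketone. C8 is the carbonyl carbon of an acetyl group, and it bears a methyl group, a doubly bonded oxygen and N7. N7 is the ring nitrogen of the acetyl dimethylaminopyridinium and holds the formal positive charge, and the dimethylamino group stands on the ring carbon opposite N7. O9 is an oxygen of the isobutyrate, which holds the formal negative charge. O6-C8 forms and H6-O9 forms. C8-N7 breaks and O6-H6 breaks. As drawn, the step is an acyl transfer from an acyl pyridinium ion to an alcohol, with a carboxylate taking the proton.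

What does the transition state look like? How close is O6 to C8, how much of C8-N7 remains, and where does H6 stand between O6 and O9? Take the bonds that must break: the computation gives a C8-N7 distance of 1.47 Å at the reactant end and O6-H6 measuring 0.99 Å at the reactant end. The structure at the top of the barrier shows 1.94 Å for O6-C8 and 1.29 Å for H6-O9 and 1.54 Å for C8-N7 and 1.13 Å for O6-H6 in the transition structure. For the bonds that form, the optimised structures have O6-C8 of length 1.36 Å at the path's product end and H6-O9 measuring 0.98 Å at the path's product end.

How far has each bond changed at the saddle point? Here, bond orders are of Wiberg's kind, computed with GFN2-xTB. The bonds being made show O6-C8 with a bond order of 0.32 at the transition state and H6-O9 with a bond order of 0.33. The bonds being broken show C8-N7 with a bond order of 0.81 and O6-H6 with a bond order of 0.49.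

How high does the barrier lie, and where does the step finish? For the energies, gas-phase electronic energy is meant, counted from the minimum on the reactant side; in that minimum the molecules form one complex. The source of both geometries and energies is OrbMol v2 (a neural network potential). The potential was trained to match ωB97M-V/def2-TZVPD. A small network trained on related steps at the potential's target DFT level corrected the electronic energies. The calculation arrives at a barrier of 5.0 kcal/mol. The step comes out with an energy change of -19.8 kcal/mol between the minima at either end, the products staying together as one complex. The start is one located arrangement of the partners, in one conformer, which need not be the lowest. Electronic energies hold no zero-point energy, while a hydrogen moves in this step. At the end of this path the pyridine has left the carbon; a shallow tetrahedral adduct on the way is not ruled out at the reference level.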